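Which bonds have to be made and which have to be broken in `COCc1ccc([C:6]#[N+:9][S-:4])cc1.Cl[C:1]#[CH:3]>>COCc1ccc(-[c:6]2[n:9][s:4][c:1](Cl)[cH:3]2)cc1`, and what barrier does the step have?

Two new bonds have to form: C6-C3 and S4-C1. As drawn, from left to right, this step is a 1,3-dipolar cycloaddition of a nitrile sulfide to an alkyne.

Take the two molecules in turn. The nitrile sulfide `COCc1ccc([C:6]#[N+:9][S-:4])cc1` holds a chain of three reacting atoms, C6, N9 and S4. C6 is triple-bonded to N9, N9 carries a formal positive charge, and S4 carries a formal negative charge and is bonded to N9 alone. At its other end, C6 bears a benzene ring, and a methoxymethyl group stands para to C6 on that ring.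

The alkyne `[CH:3]#[C:1]Cl` is two carbons joined by a triple bond, with a chlorine atom on C1 and a hydrogen atom on C3. Its two ends carry different atoms, and the drawn product pairs them in one particular way: C3, the end with the hydrogen, joins C6, and C1, the end with the chlorine, joins S4.

No bond breaks in this step. C6-N9 and C3-C1 are each drawn triple on the left and stand as ring bonds on the right. The nitrogen-sulfur link stays in place and becomes one edge of the new ring.

What is new in `COCc1ccc(-[c:6]2[cH:3][c:1](Cl)[s:4][n:9]2)cc1` is an isothiazole, a five-membered ring of three carbons, one nitrogen and one sulfur, and both formal charges are gone. In it C6 bears the benzene ring, C3 its hydrogen, and C1 its chlorine as well as the new bond to S4.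

Both barriers are electronic energies in the gas phase, counted from the separated molecules, on geometries from B3LYP-D3(BJ)/def2-SVP. The barrier of this step: 14.1 kcal/mol at M06-2X/def2-TZVP; 12.3 kcal/mol at ωB97M-V/def2-TZVP; the move, -1.8 kcal/mol. Its class, 298 steps computed alike, has a median of -1.8 kcal/mol for that change, with eight of ten from -2.5 kcal/mol to -1.2 kcal/mol: this step lies inside that span. Add the class's median to a barrier at M06-2X/def2-TZVP: in eight of ten or more of these steps the sum lay within 0.7 kcal/mol of the barrier at ωB97M-V/def2-TZVP; on a next step of the class allow for as much. For this step too the sum came within the allowance: 12.3 kcal/mol, 0.0 kcal/mol from its barrier at ωB97M-V/def2-TZVP.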